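Exam question: follow the step `C[C:2](=[S:4])[O:7][c:8]1ccc(-c2cccc(C#N)c2)cc1>>C[C:2]([S:4][c:8]1ccc(-c2cccc(C#N)c2)cc1)=[O:7]` along its path from the reactant end to the product end, and state where its transition state lies and what it costs.

Read the structures as drawn. In the reactant, C2 carries a methyl group, a double bond to S4 and a single bond to O7. O7 links C2 to C8, which is a ring carbon of an aryl group. The para position of that ring, counted from C8, bears a second aryl ring, and this second ring carries a cyano group. S4 is bonded to C2 alone and has no bond to C8. In the product, C8 is bonded to S4, S4 is bonded to C2, and O7 is bonded to C2 alone. The methyl group stays on C2, and both aryl rings and the cyano group are drawn alike on the two sides.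

Reading the two sides against each other, C8-S4 forms and C8-O7 breaks. The drawing also asks for a change at C2: O7-C2 rises to a double bond and C2-S4 drops to a single bond. As drawn, from left to right, this step is a 1,3 shift of an aryl group from oxygen to sulfur in O-aryl thiono compounds.

Three things are open: where the transition state lies on the path, how high the barrier stands, and how far the bonds at C8 have changed there. What follows is electronic energy at B3LYP-D3(BJ)/def2-SVP in the gas phase, with each barrier counted from the minimum at the reactant end of the path, wherever nothing else is named. Bond orders are Wiberg bond orders in the IAO basis.

On the computed path, take C8 and its distances to S4 and O7: the point at 2% of the stretch of the path in which the bonds change has an electronic energy at B3LYP-D3(BJ)/def2-SVP in the gas phase of 15.8 kcal/mol above the minimum at the reactant end of the path, with 2.58 Å for C8-S4 (bond order 0.07), 1.45 Å for C8-O7 (0.90).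

Where does the transition state lie? The transition state is reached at 49% of the stretch of the path in which the bonds change. What do the distances at C8 show at that place? The point at 49% of the stretch of the path in which the bonds change has an electronic energy at B3LYP-D3(BJ)/def2-SVP in the gas phase of 41.0 kcal/mol above the minimum at the reactant end of the path, with 2.28 Å for C8-S4 (bond order 0.55), 1.86 Å for C8-O7 (0.44). How far along is the change in bond order at the transition state? The two forming and breaking bonds have made 53% of their change in bond order at the transition state, on average: by that measure (under 40% early, over 60% late) it is central; where it lies on the way, in per cent of the stretch, is another measure.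

How high is the barrier? The calculation gives a barrier that comes to 41.0 kcal/mol in electronic energy above the minimum at the reactant end of the path at B3LYP-D3(BJ)/def2-SVP in the gas phase. Beside it stands a barrier that comes to 43.2 kcal/mol in electronic energy above the minimum at the reactant end of the path at ωB97M-V/def2-TZVP//B3LYP-D3(BJ)/def2-SVP in the gas phase. Along the path the bonds change in one stage.

Return once more to C8 and its distances to S4 and O7: the point at 96% of the stretch of the path in which the bonds change has an electronic energy at B3LYP-D3(BJ)/def2-SVP in the gas phase of 14.1 kcal/mol above the minimum at the reactant end of the path, with 1.97 Å for C8-S4 (bond order 0.94), 2.26 Å for C8-O7 (0.04). At 96% of that stretch the path is not yet at its end: the energy there lies 25.2 kcal/mol above the minimum at the product end of the path. The step has a reaction energy that comes to -11.1 kcal/mol in electronic energy between the minima at the two ends of the path at B3LYP-D3(BJ)/def2-SVP in the gas phase.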